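Let me set the step down as drawn: `CC[C:3]1=[CH:4][N:7](C(=O)OC)[CH2:9]1>>CC[C:3](/[CH:4]=[N:7]/C(=O)OC)=[CH2:9]`. What has to break is N7-C9. No pair of atoms that stands apart in the reactant ends up bonded. The rest is a change of drawn order. N7-C4 rises to a double bond. C3-C9 rises to a double bond. C4-C3 drops to a single bond. As drawn, from left to right, this step is a ring opening of N-acyl-2-azetines to N-acyl-1-azadienes.

Now I read the reactant atom by atom. The reactant holds a four-membered ring with one nitrogen and three carbons. C3 is bonded to C4, C9 and the ethyl group. C4 carries one hydrogen and is bonded to N7. C9 is a ring methylene, bonded to C3 and N7. N7 carries the methoxycarbonyl group and is bonded to C4 and C9. So N7-C9 is the bond that holds the ring shut. In the product the chain reads C9, C3, C4, N7: a methylene end, then C3 with the ethyl group, then C4, then N7 with its group. The double bonds stand at C3-C9 and N7-C4, and C4-C3 joins them. The ethyl group and the methoxycarbonyl group keep their bonds as drawn on both sides.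

I need energies and bond orders now. Here the level is B3LYP-D3(BJ)/def2-SVP in the gas phase, energies are told in electronic energy and a barrier is measured from the minimum at the reactant end of the path, save where something else is named. The charges are IAO charges and the bond orders are of Wiberg's kind, in the IAO basis. I keep my eye on N7-C9. In the calculation, 2% into the stretch of the path in which the bonds change, the electronic energy at B3LYP-D3(BJ)/def2-SVP in the gas phase stands at 11.8 kcal/mol above the minimum at the reactant end of the path; N7-C9 is 1.63 Å long (bond order 0.91). Along the path the bonds change in one stage.

Where does the transition state lie? 54% of the stretch of the path in which the bonds change lies before the transition state. How far has N7-C9 gone in bond order at that saddle point? At the transition state the breaking bond stands at 46% of its change in bond order; under 40% counts as early and over 60% as late, so it is central; the per cent of the stretch measures something else, the place on the way. Where on the way is N7-C9 half changed? N7-C9 is half changed at 56% of the stretch of the path in which the bonds change.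

I stay with N7-C9. The computed path tells me that 54% into the stretch of the path in which the bonds change, the electronic energy at B3LYP-D3(BJ)/def2-SVP in the gas phase stands at 35.8 kcal/mol above the minimum at the reactant end of the path; N7-C9 is 2.05 Å long (bond order 0.56). At 54% of that stretch the path is not yet at its end: the energy there lies 44.5 kcal/mol above the minimum at the product end of the path. The step has a reaction energy of -8.7 kcal/mol between the minima at the two ends of the path, in electronic energy at B3LYP-D3(BJ)/def2-SVP in the gas phase.

How high is the barrier of this step? The calculation gives a barrier of 35.8 kcal/mol above the minimum at the reactant end of the path, in electronic energy at B3LYP-D3(BJ)/def2-SVP in the gas phase. Beside it stands a barrier of 37.4 kcal/mol above the minimum at the reactant end of the path, in electronic energy at ωB97M-V/def2-TZVP//B3LYP-D3(BJ)/def2-SVP in the gas phase.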